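Let us begin with what the forecaster could see and what it could not. It saw the two drawn molecules, the list of bonds that change, and the question asked; it saw no energy, no length, no optimised structure. We put the same drawings on the board: `C=[NH:3].O/[N:2]=[N:9]/O>>C=[N:3][N:2](O)[NH:9]O`. To fix the names, partner A is `C=[NH:3]`, which bears N3 and H3, and partner B is `O/[N:2]=[N:9]/O`, which bears N2 and N9. From the drawings alone we read that N3 carries H3 and is doubly bonded to a carbon, and that N2 and N9 are doubly bonded to each other and each carry a hydroxyl group. In the product N3 is attached to N2, and the former H3 sits on N9. So N3-N2 forms, H3-N9 forms, N3-H3 breaks, and the four reacting atoms must close into a ring of four atoms at the saddle point.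

Now the reasoning from the structures. The forecaster reasoned that the N3-H3 bond adds across the double bond of the other molecule in a single cyclic arrangement. It thought that a ring this small would be costly to reach. The forecaster argued that the lone pair on N3 should ease the cost, because the attack on N2 could start while H3 was still attached. The forecaster concluded that the barrier would be the one typical of a four-centre addition of this sort. On the position of the saddle point, the forecaster judged that the bonds traded should balance in energy, so the transition state should lie midway. For H3, the forecaster pictured a hydrogen shared between N3 and N9, and it expected H3 to sit a shade closer to N3 than to N9.

We turn to the optimised saddle point and start with the geometry. For the bond that lets go of the hydrogen we find an N3-H3 distance of 1.18 Å at the transition state, against an N3-H3 distance of 1.03 Å at the reactant end of the path. The blind forecast of 1.28 Å for N3-H3 at the transition state came out 0.10 Å too long, which counts as a hit. On the receiving side the structure has an H3-N9 distance of 1.52 Å. For this distance, the forecast of 1.35 Å for H3-N9 came out 0.17 Å too short. The heavy-atom contact shows an N3-N2 distance of 1.50 Å, to be set beside an N3-N2 distance of 1.43 Å at the product end of the path.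

How far has each bond come? A word on definitions: bond orders are Wiberg bond orders in the IAO basis and charges are IAO charges, at B3LYP-D3(BJ)/def2-SVP. In these terms, N3-N2 has made 91% of its change in bond order at the transition state, while N3-H3 has made 34% of its change in bond order. For the third bond, H3-N9 has made 33% of its change in bond order. The vibration that carries the system over the top has a single imaginary frequency of 1299i cm-1, and within it H3-N9 makes up 70% of the stretching of the three forming and breaking bonds in the imaginary mode. Over the whole set, the three forming and breaking bonds have made 53% of their change in bond order on average at the transition state. As to where the saddle point lies, the blind forecast that the transition state would be central holds: this is a central transition state.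

What does it cost to get there? Our convention: the level is M06-2X/def2-TZVP//B3LYP-D3(BJ)/def2-SVP in the gas phase and the energies are given in electronic energy, unless something else is named; a barrier is counted from the separated molecules. We can split the climb into the bending of each molecule and what they give back to each other: the 36.6 kcal/mol of electronic energy to distort partner A, the 29.4 kcal/mol of electronic energy to distort partner B and the electronic interaction energy of -4.3 kcal/mol between them add up to the barrier of 61.7 kcal/mol in electronic energy above the separated molecules at B3LYP-D3(BJ)/def2-SVP in the gas phase. With the larger basis, the calculation arrives at a barrier in electronic energy above the separated molecules at ωB97M-V/def2-TZVP//B3LYP-D3(BJ)/def2-SVP in the gas phase that comes to 67.1 kcal/mol. Our reference number is a barrier in electronic energy above the separated molecules at M06-2X/def2-TZVP//B3LYP-D3(BJ)/def2-SVP in the gas phase that comes to 66.2 kcal/mol. Regarding that height, the blind forecast of 38.0 kcal/mol for the barrier in electronic energy above the separated molecules at M06-2X/def2-TZVP//B3LYP-D3(BJ)/def2-SVP in the gas phase came out 28.2 kcal/mol too low.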